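`Brc1ccc([C:8]([CH:1]=[C:3]=[O:4])=[O:10])cc1.C[C:5]#[CH:2]`

How far can the group on C8 move the barrier of this ring closure?

Let us draw the reaction for one member and keep it on the board: `Brc1ccc([C:8]([CH:1]=[C:3]=[O:4])=[O:10])cc1.C[C:5]#[CH:2]>>C[c:5]1[c:3](=[O:4])[cH:1][c:8](-c2ccc(Br)cc2)[o:10][cH:2]1`. On the left stands `[O:4]=[C:3]=[CH:1][C:8](=[O:10])c1ccc(Br)cc1`, a chain in which O10 is double-bonded to C8, C8 is joined to C1, C1 is double-bonded to C3, and C3 is double-bonded to O4. Beside it stands propyne, `[CH:2]#[C:5]C`, with the triple bond C2-C5 and a methyl group on C5. On the right stands `C[c:5]1[cH:2][o:10][c:8](-c2ccc(Br)cc2)[cH:1][c:3]1=[O:4]`, which carries a six-membered ring holding one oxygen atom. Walking around that ring on the board, we meet O10, C2, C5, C3, C1, C8 and then O10 again. Two new bonds close it: O10-C2 forms and C3-C5 forms. In the drawn product, O10-C8 drops to a single bond, C1-C3 drops to a single bond, C8-C1 rises to a double bond, and C2-C5 goes from triple to double.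

All six members share these changes, and propyne stays the same throughout. What differs is the group on C8. C8 is bonded directly to O10, one end of a new bond, and C3 lies two bonds along the chain from C8.

Five of the six carry a phenyl ring bonded directly to C8. In the 4-bromophenyl member a bromine stands para to the bond to C8. The 3,5-difluorophenyl member, `[O:4]=[C:3]=[CH:1][C:8](=[O:10])c1cc(F)cc(F)c1`, has two fluorines, each meta to that bond. The 3-methoxyphenyl member, `COc1cccc([C:8](=[O:10])[CH:1]=[C:3]=[O:4])c1`, and the 3-nitrophenyl member, `[O:4]=[C:3]=[CH:1][C:8](=[O:10])c1cccc([N+](=O)[O-])c1`, each carry one group meta to it, a methoxy group in the one and a nitro group in the other. The methyl member, `C[C:8](=[O:10])[CH:1]=[C:3]=[O:4]`, forms a group of its own, with a single carbon on C8. The pentafluorophenyl member, `O=C=CC(=O)c1c(F)c(F)c(F)c(F)c1F`, has fluorine on each of the five remaining ring carbons, with both ortho positions among them. That gives us three kinds on the board: a ring substituted at para or meta positions alone, a ring with its ortho positions filled as well, and the single carbon.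

Three questions stay open. How high is the climb for each member? How far have the two new bonds come at the saddle point? Does any quantity of the drawn reactant go along with the height?

One convention for every height on the board: unless something else is named, an energy here is an electronic energy at ωB97M-V/def2-TZVP on geometries from B3LYP-D3(BJ)/def2-SVP in the gas phase, and a barrier is counted from the separated molecules. Starting with the two rings that carry halogen at para or meta positions, the barrier in electronic energy above the separated molecules at ωB97M-V/def2-TZVP//B3LYP-D3(BJ)/def2-SVP in the gas phase for the 4-bromophenyl member, 24.5 kcal/mol, and that for the 3,5-difluorophenyl member, 24.3 kcal/mol, are about the same. For the two members with a single group meta on the ring, the barrier in electronic energy above the separated molecules at ωB97M-V/def2-TZVP//B3LYP-D3(BJ)/def2-SVP in the gas phase for the 3-nitrophenyl member, 24.4 kcal/mol, is lower than that for the 3-methoxyphenyl member, 25.8 kcal/mol. For the remaining pair, the barrier in electronic energy above the separated molecules at ωB97M-V/def2-TZVP//B3LYP-D3(BJ)/def2-SVP in the gas phase for the methyl member, 25.0 kcal/mol, is higher than that for the pentafluorophenyl member, 23.4 kcal/mol. Across all six, the calculation spans a range of 2.4 kcal/mol between the lowest and the highest value of the barrier in electronic energy above the separated molecules at ωB97M-V/def2-TZVP//B3LYP-D3(BJ)/def2-SVP in the gas phase in the series.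

Which other quantity moves with it? We take one at a time, beginning with the geometry at the saddle point. For what comes next, by bond order is meant the Wiberg bond order in the IAO basis, by charge the IAO charge, at B3LYP-D3(BJ)/def2-SVP. Where does each member stand on the path? The transition state is early in all six members. How long is the new bond C3-C5 at that point? In rising order of the length of C3-C5 at the transition state: the 3-nitrophenyl member, 2.08 Å, and the pentafluorophenyl member, 2.08 Å, and the 3,5-difluorophenyl member, 2.09 Å, and the 4-bromophenyl member, 2.09 Å, and the 3-methoxyphenyl member, 2.10 Å, about the same; the methyl member, 2.14 Å. And the partner bond, O10-C2? Three of the optimised structures have an O10-C2 distance of 2.18 Å at the transition state of the 3-methoxyphenyl member, an O10-C2 distance of 2.19 Å at the transition state of the methyl member and an O10-C2 distance of 2.20 Å at the transition state of the pentafluorophenyl member.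

Which of the two new bonds has come further? At the transition state of the 3-nitrophenyl member, C3-C5 is further along than O10-C2. Turning to two other rings, C3-C5 is further along than O10-C2 at the transition state of the pentafluorophenyl member, and at the transition state of the 3,5-difluorophenyl member, C3-C5 is further along than O10-C2.

Our remaining quantity belongs to the reactant itself: the charge on C8, the carbon that holds the varied group. Does it go along with the barrier? The computed reactants have 0.36 e on C8 at the reactant end of the path for the 4-bromophenyl member, 0.36 e on C8 at the reactant end of the path for the 3,5-difluorophenyl member and 0.36 e on C8 at the reactant end of the path for the 3-methoxyphenyl member. The other three carry 0.36 e on C8 at the reactant end of the path for the 3-nitrophenyl member, 0.39 e on C8 at the reactant end of the path for the methyl member and 0.37 e on C8 at the reactant end of the path for the pentafluorophenyl member. Across the series the barrier in electronic energy above the separated molecules at ωB97M-V/def2-TZVP//B3LYP-D3(BJ)/def2-SVP in the gas phase shows no usable straight-line relation with the charge on C8 at the reactant end of the path.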